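`CC[C@@:4]1(c2cc(F)cc(F)c2)[CH2:8][C:9](=O)[O:7]1>>CC[C:4](c1cc(F)cc(F)c1)=[CH2:8].O=[C:9]=[O:7]`

`CC[C@:4]1(C(F)(F)F)[CH2:8][C:9](=O)[O:7]1>>CC[C:4](C(F)(F)F)=[CH2:8].O=[C:9]=[O:7]`

Taken from left to right as drawn, each of the two reactions is a loss of carbon dioxide from a beta-lactone ([2+2] cycloreversion to an alkene).

One group separates these two drawings: where the 3,5-difluorophenyl member has a 3,5-difluorophenyl group, the trifluoromethyl member has a trifluoromethyl group. Each left-hand side is a single molecule built on a four-membered ring. In that ring C4 is bonded to C8, C8 to C9, C9 to O7, and O7 back to C4. C9 also carries a carbonyl oxygen, C8 is a methylene carbon, and C4 holds an ethyl group plus the group that varies. Each right-hand side is two separate molecules: an alkene and carbon dioxide. The bond changes are the same in both reactions. C8-C9 breaks. C4-O7 breaks. C4-C8 rises to a double bond, and that is the alkene. O7-C9 rises to a double bond, and C9 with its two oxygens is the carbon dioxide. The varied group sits directly on C4, an atom whose bonds change, and it is bonded to C4 on both sides of the arrow. On the left-hand side C4 is a ring carbon bonded to O7; on the right-hand side it is an alkene carbon, with C8 as the methylene end of the double bond.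

The reaction energies compared come from the single level B3LYP-D3(BJ)/def2-SVP, for the gas phase; lower means more negative or less positive, and a lower member is named only where the two differ by more than 1.0 kcal/mol; for both members the reaction energy is taken between the separate, relaxed molecules of the two sides, right-hand side less left-hand side; reactants and products keep the structures optimised at B3LYP-D3(BJ)/def2-SVP, where their harmonic frequencies are computed as well; in the free energies the temperature is 298.15 K and each molecule is an ideal gas at 1 atm; two product molecules have more free motion than the one reactant had, and only the free energy counts that gain of entropy.

In electronic energy, -7.7 kcal/mol is computed as the reaction energy of the 3,5-difluorophenyl member, -8.7 kcal/mol as that of the trifluoromethyl member; the two differ by 1.0 kcal/mol: too close to call.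

The 3,5-difluorophenyl member's reaction energy in free energy amounts to -21.0 kcal/mol, the trifluoromethyl member's to -22.3 kcal/mol; the two differ by 1.3 kcal/mol, with the trifluoromethyl member the lower.

The trifluoromethyl member's reaction energy less the 3,5-difluorophenyl member's equals the energy of an exchange on paper, in which the trifluoromethyl member's reaction runs forwards and the 3,5-difluorophenyl member's backwards.

Between electronic energy and free energy the shifts in reaction energy are -13.3 kcal/mol for the 3,5-difluorophenyl member, -13.6 kcal/mol for the trifluoromethyl member; that takes the difference from -1.0 kcal/mol to -1.3 kcal/mol: a change of 0.3 kcal/mol.

From 106 reactions of this class 196 pairs were formed and counted: signs aside, the median is 13.7 kcal/mol for a reaction energy's shift and 0.4 kcal/mol for a difference's change, and 0.7 kcal/mol bounds the change in eight pairs out of ten; ranking is possible in electronic energy for 140 pairs: in free energy the ranking comes out the same in 133, opposite in none, too close to call in 7; this pair is one of the pairs counted for the class.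

In the case of one more pair from this class, take the difference as it stands in electronic energy and use that value in free energy: eight pairs out of ten stay within 0.7 kcal/mol; of the 140 ranked pairs the ranking survives in 133; one reaction energy alone shifts by 13.7 kcal/mol in the median, at least double the 0.4 kcal/mol of a difference; what is measured is the change of the kind of energy, not the error of the harmonic treatment.

Held against that rule, this pair's difference changes by 0.3 kcal/mol, within the rule's 0.7 kcal/mol; and a ranking is possible in free energy (the trifluoromethyl member lower) but not in electronic energy.

How often such an estimate holds was counted on some computed cases of the class; for further cases it may hold less often.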